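Start with the ring of five atoms in which the bonds change, and with the step that builds it: `CC[N-:5]/[N+:9](C)=[N:7]/C.CO[CH:4]=[CH2:1]>>CC[N:5]1[N:9](C)[N:7](C)[CH2:1][C@H:4]1OC`. As drawn, from left to right, this step is a 1,3-dipolar cycloaddition of an azimine to an alkene. Partner A is `CC[N-:5]/[N+:9](C)=[N:7]/C`, which bears N5, N7 and N9, and partner B is `[CH2:1]=[CH:4]OC`, which bears C1 and C4.

Now read the drawing with me. N5 carries the ethyl group and the formal negative charge. N9 carries a methyl group and the formal positive charge, and N7, joined to N9 by the double bond, carries the other methyl group. On partner B, C4 bears the methoxy group, and C1 is the methylene end. What has to happen? Two bonds have to form, N7-C1 and N5-C4, and the ring closes through them. In the same step, C1-C4 drops to a single bond, and so does N7-N9.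

So take the exo transition state. How long are the new bonds there? The optimised structure has lengths of 2.01 Å for N7-C1 and 2.27 Å for N5-C4 at the transition state. Go on to the product and you meet an N7-C1 distance of 1.45 Å at the product end of the path and an N5-C4 distance of 1.50 Å.

The charges are IAO charges and the bond orders are of Wiberg's kind, in the IAO basis, at B3LYP-D3(BJ)/def2-SVP. How far has each new bond come at the saddle point? In the calculation, N7-C1 stands at 46% of its change in bond order at the transition state, and N5-C4 stands at 38% of its change in bond order. And the old bonds? There you find N7-N9 with a bond order of 1.24, N5-N9 with a bond order of 1.25 and C1-C4 with a bond order of 1.42. Where does that place the saddle point between the two ends? The transition state is central, and the path has a single stage.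

Which partner gives up electrons on the way there? Partner B has given up 0.04 e of charge at the transition state, and partner A has taken up 0.04 e of charge at the transition state.

Now you are ready for the energies. What follows is free energy (low modes after Grimme, 1 atm) at ωB97M-V/def2-TZVP on geometries from B3LYP-D3(BJ)/def2-SVP in the gas phase, with each barrier counted from the complex of the two partners, wherever nothing else is named. How high is the climb? The calculation gives a 29.3 kcal/mol barrier in free energy (low modes after Grimme, 1 atm) above the complex of the two partners at ωB97M-V/def2-TZVP//B3LYP-D3(BJ)/def2-SVP in the gas phase. What does it cost to bend each partner into shape? Here, the electronic distortion energy of partner A at B3LYP-D3(BJ)/def2-SVP in the gas phase, 21.6 kcal/mol, is larger than that of partner B, 13.1 kcal/mol. The 21.6 kcal/mol of electronic energy to distort partner A, the 13.1 kcal/mol of electronic energy to distort partner B and the electronic interaction energy of -17.0 kcal/mol between them add up to the barrier of 17.7 kcal/mol in electronic energy above the separated molecules at B3LYP-D3(BJ)/def2-SVP in the gas phase. And where does the step end? You arrive at a -20.0 kcal/mol reaction energy in free energy (low modes after Grimme, 1 atm) between the minima at the two ends of the path at ωB97M-V/def2-TZVP//B3LYP-D3(BJ)/def2-SVP in the gas phase.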